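Question: how high is the barrier for the ring closure between `[CH:8]#[N+:2][NH-:4]` and `C/[CH:6]=[CH:5]/C#N`, and what does its transition state look like?

The forecaster could see the two drawn structures, the list of bonds that change, and the level and medium of the calculation; it could see no energy, no length and no bond order. What the structures show is this. One molecule is a chain of three heavy atoms, C8, N2 and N4, with a formal positive charge on N2 and a formal negative charge on N4. The other is an alkene, C5 bearing a cyano group and C6 bearing a methyl group, the two groups trans to each other. Partner A is `[CH:8]#[N+:2][NH-:4]`, which bears N2, N4 and C8, and partner B is `C/[CH:6]=[CH:5]/C#N`, which bears C5 and C6. C8-C5 forms and N4-C6 forms, so a five-membered ring closes in the product, with the methyl and cyano groups on neighbouring ring carbons.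

The forecaster reasoned that the cyano group would bring down the empty orbital of the alkene and so keep the barrier from being large. It thought that the methyl group would add something to the barrier again. The forecaster expected a strong release of energy from the making of two new single bonds, and it reasoned that the transition state should therefore come early, with both new bonds still long. For the two lengths, the forecaster argued that C8 should offer the softer orbital lobe of the chain and that C8-C5 should therefore be the more advanced contact. It expected N4-C6 to lag and to be the longer one, since the forecaster thought that the methyl group on C6 would make that end of the alkene less ready to accept electrons.

Now the calculated geometry. The reacting atoms form a ring of five atoms at the saddle point, which has a single imaginary frequency of 406i cm-1. The carbon-carbon contact comes out as C8-C5 at 2.35 Å at the transition state. The forecast of 2.25 Å for C8-C5 is 0.10 Å shorter than the calculated value and counts as a hit. The optimised structure then has N4-C6 at 2.26 Å. For this nitrogen-carbon contact, the forecast of 2.40 Å for N4-C6 is 0.14 Å longer than the calculated value and counts as a hit. The guess that N4-C6 would be the longer contact does not hold, however: it comes out shorter than C8-C5.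

The energy comes next, and its convention has to be fixed: barriers are counted from the complex of the two partners; unless something else is named they are given in electronic energy, in the gas phase, at ωB97M-V/def2-TZVP//B3LYP-D3(BJ)/def2-SVP. The climb to the saddle point is a barrier in electronic energy above the complex of the two partners at ωB97M-V/def2-TZVP//B3LYP-D3(BJ)/def2-SVP in the gas phase that comes to 12.6 kcal/mol. On that number, the blind forecast of 12.0 kcal/mol for the barrier in electronic energy above the complex of the two partners at ωB97M-V/def2-TZVP//B3LYP-D3(BJ)/def2-SVP in the gas phase lies 0.6 kcal/mol under the calculated value and counts as a hit. Beyond the saddle point the calculation finds a reaction energy in electronic energy between the minima at the two ends of the path at ωB97M-V/def2-TZVP//B3LYP-D3(BJ)/def2-SVP in the gas phase that comes to -57.7 kcal/mol.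

What remains is how far the bonds have come at the saddle point. Here bond orders are Wiberg bond orders in the IAO basis and charges are IAO charges, at B3LYP-D3(BJ)/def2-SVP. In these terms C8-C5 has made 25% of its change in bond order at the transition state, and N4-C6 has made 28% of its change in bond order. Over both, the two forming bonds have made 27% of their change in bond order on average. As to the place of the saddle point on the path, the blind forecast that the transition state would be early holds: the saddle point is early.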